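In `C1C[CH:4]=[CH:5]O1` the double bond joins C4 and C5. C5 carries the ring oxygen and one hydrogen, while C4 carries one hydrogen and a ring methylene group. That ring holds five members as drawn, four carbons and one oxygen. In `[CH:9]#[N+:1][CH2-:3]` a chain of three heavy atoms runs from C9, a carbon with one hydrogen, through N1 to C3, a methylene end. C9 is triple-bonded to N1. N1 bears the formal positive charge and C3 the formal negative charge.

What has to change on the way to `C1C[C@@H:4]2[CH2:3][N:1]=[CH:9][C@@H:5]2O1`? Two bonds form, C9-C5 and C3-C4, while C5-C4 drops to a single bond and C9-N1 drops to a double bond. The two ends of the chain therefore find different partners: C9 goes to the carbon that bears the oxygen, and C3 goes to the carbon that bears the methylene group. The product keeps the oxygen ring and gains a second ring that contains N1.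

The step drawn here, read from left to right, is a 1,3-dipolar cycloaddition of a nitrile ylide to an alkene.

How much energy does it take to reach the saddle point of this step, and how much does that number depend on the level? The saddle point and the minima on both sides were optimised at B3LYP-D3(BJ)/def2-SVP, and each other level here is a single point on those geometries. The setting, unless another is named: electronic energy, B3LYP-D3(BJ)/def2-SVP, the gas phase, with a barrier measured from the separated molecules.

What does going to each other level do to the barrier? Take first the two levels that differ from the geometry's own level in the basis set alone.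

From B3LYP-D3(BJ)/def2-SVP to B3LYP-D3(BJ)/6-31G(d)//B3LYP-D3(BJ)/def2-SVP the barrier, counted from the separated molecules, falls by 1.5 kcal/mol; both barriers are in electronic energy in the gas phase.

From B3LYP-D3(BJ)/def2-SVP to B3LYP-D3(BJ)/def2-TZVP//B3LYP-D3(BJ)/def2-SVP the barrier, counted from the separated molecules, rises by 1.9 kcal/mol; both barriers are in electronic energy in the gas phase.

One level remains, and it keeps the basis set and changes the functional.

From B3LYP-D3(BJ)/def2-SVP to PBE0-D3(BJ)/def2-SVP//B3LYP-D3(BJ)/def2-SVP the barrier, counted from the separated molecules, moves by 0.9 kcal/mol: the two values count as about the same; both barriers are in electronic energy in the gas phase.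

With the shifts settled, how high is the barrier itself? Level after level on the same structures (the saddle point and the minima on both sides, from B3LYP-D3(BJ)/def2-SVP), the barrier in electronic energy above the separated molecules in the gas phase reads 6.8 kcal/mol at B3LYP-D3(BJ)/def2-SVP, 5.3 kcal/mol at B3LYP-D3(BJ)/6-31G(d), 8.7 kcal/mol at B3LYP-D3(BJ)/def2-TZVP and 5.9 kcal/mol at PBE0-D3(BJ)/def2-SVP.

Now the other end of the path: what separates the two reactants from the closed product? For this pair of sides the calculation finds a reaction energy of -69.3 kcal/mol in electronic energy between the separate, relaxed molecules of the two sides at B3LYP-D3(BJ)/def2-SVP in the gas phase. Next comes a reaction energy of -73.5 kcal/mol in electronic energy between the separate, relaxed molecules of the two sides at B3LYP-D3(BJ)/6-31G(d)//B3LYP-D3(BJ)/def2-SVP in the gas phase. The larger basis set then brings a reaction energy of -65.0 kcal/mol in electronic energy between the separate, relaxed molecules of the two sides at B3LYP-D3(BJ)/def2-TZVP//B3LYP-D3(BJ)/def2-SVP in the gas phase. The closing entry is a reaction energy of -78.8 kcal/mol in electronic energy between the separate, relaxed molecules of the two sides at PBE0-D3(BJ)/def2-SVP//B3LYP-D3(BJ)/def2-SVP in the gas phase. Outside that comparison, ωB97M-V/def2-TZVP, which benchmarks usually find more accurate, gives this step a reaction energy of -75.6 kcal/mol on the same geometries. ωB97M-V/def2-TZVP also gives this step a barrier of 9.8 kcal/mol, though there it is not clearly the better level.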